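Look at the drawn structures before you think about energies. The dipole is `CC/[CH:4]=[N+:9](/C)[O-:8]`: C4 is double bonded to N9, O8 sits on N9, N9 carries a methyl group and C4 carries an ethyl group. The alkene partner is `C/[CH:5]=[CH:6]\C(F)(F)F` in one member and `C/[CH:5]=[CH:6]\OC(F)(F)F` in the other. What sits on the alkene carbons? C5 bears a methyl group in both. C6 bears the trifluoromethyl group, attached through carbon, or the trifluoromethoxy group, attached through oxygen. That is the one change. Which bonds are at stake? C4-C5 and O8-C6 form, C4-N9 and C5-C6 each drop to a single bond, and the product holds a ring of five atoms. The changed group therefore stands directly on an atom that takes up a new bond.

What might the structures alone lead you to? The forecaster reasoned that the trifluoromethoxy group would place an oxygen lone pair on C6 and that this lone pair would ease the transition state. The forecaster thought that the trifluoromethyl group would lack such a lone pair and that its fluorines would add repulsion near the forming carbon-oxygen bond. The forecaster concluded that the trifluoromethoxy member would have the lower barrier and that a definite gap would separate the two.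

The level is ωB97M-V/def2-TZVP//B3LYP-D3(BJ)/def2-SVP in the gas phase, the energies are given in electronic energy and a barrier is counted from the separated molecules, unless something else is named. On the order of the two barriers, the blind forecast that the trifluoromethoxy member would have the lower barrier does not hold: the barrier in electronic energy above the separated molecules at ωB97M-V/def2-TZVP//B3LYP-D3(BJ)/def2-SVP in the gas phase for the trifluoromethyl member, 14.9 kcal/mol, is lower than that for the trifluoromethoxy member, 16.4 kcal/mol. The blind forecast of 2.0 kcal/mol for the gap by which the trifluoromethoxy member would lie below the other, both barriers taken in electronic energy above the separated molecules at ωB97M-V/def2-TZVP//B3LYP-D3(BJ)/def2-SVP in the gas phase, came out 3.5 kcal/mol too large. Going from the trifluoromethyl group to the trifluoromethoxy group on C6, the barrier in electronic energy above the separated molecules at ωB97M-V/def2-TZVP//B3LYP-D3(BJ)/def2-SVP in the gas phase of the trifluoromethoxy member lies 1.5 kcal/mol above that of the trifluoromethyl member.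

Now open up each member's transition state. Charges are IAO charges and bond orders are Wiberg bond orders in the IAO basis, at B3LYP-D3(BJ)/def2-SVP. Start at C6, the atom that carries the changed group. There, the charge on C6 at the transition state of the trifluoromethoxy member, 0.08 e, is more positive than that at the transition state of the trifluoromethyl member, -0.16 e. Across O8-C6, look at the dipole's oxygen: the charge on O8 at the transition state of the trifluoromethyl member, -0.42 e, is more positive than that at the transition state of the trifluoromethoxy member, -0.45 e. And what about C5, the other alkene carbon? Here, the charge on C5 at the transition state of the trifluoromethyl member, -0.15 e, is more positive than that at the transition state of the trifluoromethoxy member, -0.19 e.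

How far have the two new bonds come, and what is happening at C4? In the calculation, the two members are about the same in the share of its change in bond order that C4-C5 has made, the share of its change in bond order that O8-C6 has made and the charge on C4, all at the transition state.

Where does the step end? The reaction energy in electronic energy between the separate, relaxed molecules of the two sides at ωB97M-V/def2-TZVP//B3LYP-D3(BJ)/def2-SVP in the gas phase for the trifluoromethoxy member, -39.0 kcal/mol, is lower than that for the trifluoromethyl member, -31.3 kcal/mol.

Does the charge on C5 go along with the barrier in this pair?

In this pair the lower barrier in electronic energy above the separated molecules at ωB97M-V/def2-TZVP//B3LYP-D3(BJ)/def2-SVP in the gas phase goes with the less negative charge on C5 at the transition state.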